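Let us put the step on the board and read it slowly: `CC[S:4]([CH2:6][CH3:7])=[N:8]C(=O)C1CCC1>>[CH2:7]=[CH2:6].CC[S:4][NH:8]C(=O)C1CCC1`. The forecaster thought at once of N8 as an internal base that would reach over with its lone pair and pull H7 off C7.

Before we follow that thought, let us read the drawing itself. S4 carries two ethyl groups and a double bond to N8, and N8 bears an acyl group whose carbonyl carbon sits on a cyclobutane ring. One ethyl group reacts: C6 is the carbon on sulfur and C7 is the carbon at its far end. The other ethyl group and the cyclobutane ring appear unchanged on the right-hand side. There we find ethylene beside a sulfur that is singly bonded to a nitrogen, and that nitrogen now holds H7. Reading across, H7-N8 forms, H7-C7 breaks, C6-S4 breaks, and C7-C6 rises to a double bond. The step drawn here, read from left to right, is a syn elimination of a sulfilimine over five centres, the nitrogen taking the beta hydrogen, giving an alkene and a sulfenamide.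

The forecaster reasoned that a nitrogen of this kind should be a more effective internal base than the oxygen of a sulfoxide, so it expected a barrier noticeably below that of a sulfoxide elimination. For the geometry the forecaster pictured H7 roughly midway between C7 and N8. It expected the carbon-hydrogen bond to be stretched and the new nitrogen-hydrogen bond to be still long. The forecaster judged that C6-S4 would be well extended yet still present, and it concluded that the transition state should sit centrally.

Let us now open the calculation and take it one question at a time, beginning with the energy. Here the level is ωB97M-V/def2-TZVP//B3LYP-D3(BJ)/def2-SVP in the gas phase, energies are told in electronic energy and a barrier is measured from the reactant at its lowest located minimum, save where something else is named. How high is the climb from the reactant to the transition state? In the calculation, on the geometries optimised at B3LYP-D3(BJ)/def2-SVP, the saddle point's and those of the minima on both sides, the barrier in electronic energy above the reactant at its lowest located minimum in the gas phase comes to 24.9 kcal/mol at B3LYP-D3(BJ)/def2-SVP, 28.8 kcal/mol at B3LYP/6-31G(d), 29.6 kcal/mol at B3LYP-D3(BJ)/def2-TZVP, 34.5 kcal/mol at M06-2X/def2-TZVP and 36.0 kcal/mol at ωB97M-V/def2-TZVP. The blind forecast of 26.0 kcal/mol for the barrier in electronic energy above the reactant at its lowest located minimum at ωB97M-V/def2-TZVP//B3LYP-D3(BJ)/def2-SVP in the gas phase turned out 10.0 kcal/mol too low.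

What does a continuum around the molecule do to that climb? At B3LYP-D3(BJ)/def2-SVP, in electronic energy, the SMD (solvation model based on density) continuum model of toluene in place of the gas phase raises the barrier, counted from the reactant at its lowest located minimum, by 1.5 kcal/mol. Beside that stands a second case: at B3LYP-D3(BJ)/def2-SVP, in electronic energy, the SMD (solvation model based on density) continuum model of acetonitrile in place of the gas phase raises the barrier, counted from the reactant at its lowest located minimum, by 3.2 kcal/mol. Comparing the two sides of the board, the calculation has a reaction energy that comes to 3.7 kcal/mol in electronic energy between the separate, relaxed molecules of the two sides at ωB97M-V/def2-TZVP//B3LYP-D3(BJ)/def2-SVP in the gas phase.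

Now the hydrogen in transit, which is where we left the geometry on the board. On the carbon side we begin at an H7-C7 distance of 1.10 Å at the reactant end of the path and come to an H7-C7 distance of 1.29 Å at the transition state. The forecast of 1.40 Å for H7-C7 turned out 0.11 Å too long. Looking back from the other side of the path, we have an H7-N8 distance of 1.02 Å at the product end of the path and then an H7-N8 distance of 1.41 Å at the transition state. The forecast of 1.30 Å for H7-N8 turned out 0.11 Å too short. Over on sulfur, we read a C6-S4 distance of 1.83 Å at the reactant end of the path and then a C6-S4 distance of 2.37 Å at the transition state.

Next we turn from distances to bonding. The bond orders are of Wiberg's kind, in the IAO basis and the charges are IAO charges, at B3LYP-D3(BJ)/def2-SVP. In these terms we have H7-N8 with a bond order of 0.36 at the transition state and H7-C7 with a bond order of 0.54. The bond order of C6-S4 at the transition state, 0.48, is smaller than that of H7-C7, 0.54. The carbon pair that becomes ethylene has C7-C6 with a bond order of 1.35 at the transition state. We can also set two charges beside their starting values. On sulfur we find 0.83 e on S4 at the reactant end of the path and then 0.52 e on S4 at the transition state. On nitrogen we find -0.68 e on N8 at the reactant end of the path and then -0.54 e on N8 at the transition state.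

Where along the path, then, does the transition state stand? The path runs in one stage, and along the path H7-C7 and H7-N8 change together. At the transition state, H7-C7 and H7-N8 are about equally far along. H7-N8 stands at 41% of its change in bond order at the transition state, and H7-C7 stands at 44% of its change in bond order. C6-S4 stands at 50% of its change in bond order. The three forming and breaking bonds have made 45% of their change in bond order on average, and the calculation adds a synchronicity of 0.95 at the transition state. The blind forecast that the transition state would be central holds: the transition state is central.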